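Notes on a cyano shift, to reread later.

Start with the drawing: `[H]/[N:1]=[C:7](\O)[C:3]#N>>[H]/[O+]=[C-:7]/[NH:1][C:3]#N`. On the left, C7 carries three things: the hydroxyl group, the cyano group through C3, and a double bond to N1. N1 bears one hydrogen. On the right, N1 still has that hydrogen and stays bonded to C7, and it now also carries the cyano group through C3. C7 keeps the oxygen, which still has its hydrogen. The drawing makes that oxygen double-bonded to C7, with a formal plus charge on the oxygen and a formal minus charge on C7. The left side has no formal charges at all. The triple bond inside the cyano group is drawn the same on both sides, and the hydrogens stay on the atoms they started on.

So the list of changes is short. C3 swaps partners, from C7 to its neighbour N1: N1-C3 forms, C7-C3 breaks, and C7-N1 drops to a single bond. The atom to keep in view is C3, the carbon of the cyano group on both sides. At the transition state the reacting atoms form a ring of three: N1, C7 and C3.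

What stays open: How high is the climb to that transition state? Where along the path does it lie? Does the path run straight through, or does it stop somewhere on the way? And do N1-C3 and C7-C3 change together or one after the other?

For these notes, the level is B3LYP-D3(BJ)/def2-SVP in the gas phase and the energies are given in electronic energy, unless something else is named; a barrier is counted from the minimum at the reactant end of the path. The bond orders are of Wiberg's kind, in the IAO basis.

Take C3 and its two partners. 5% into the stretch of the path in which the bonds change, the electronic energy at B3LYP-D3(BJ)/def2-SVP in the gas phase stands at 50.6 kcal/mol above the minimum at the reactant end of the path; N1-C3 is 1.85 Å long (bond order 0.18), C7-C3 is 1.46 Å long (1.01).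

Now the top of the climb. The transition state lies at 42% of the stretch of the path in which the bonds change, and judged by how far the bond changes have come, the transition state is central. The climb itself comes out as a barrier of 74.2 kcal/mol in electronic energy above the minimum at the reactant end of the path at B3LYP-D3(BJ)/def2-SVP in the gas phase. Beside it stands a barrier of 77.3 kcal/mol in electronic energy above the minimum at the reactant end of the path at ωB97M-V/def2-TZVP//B3LYP-D3(BJ)/def2-SVP in the gas phase.

Is there a stop on the way? The path runs in one stage.

Back to the pair at C3, taken one bond at a time. N1-C3 reaches half of its change at 34% of the stretch of the path in which the bonds change, and C7-C3 reaches half of its change at 57% of that stretch. Along the path C7-C3 lags behind N1-C3.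

Now look beyond the saddle point, at C3 between the same two partners once more. 76% into the stretch of the path in which the bonds change, the electronic energy at B3LYP-D3(BJ)/def2-SVP in the gas phase stands at 63.2 kcal/mol above the minimum at the reactant end of the path; N1-C3 is 1.39 Å long (bond order 1.03), C7-C3 is 1.86 Å long (0.24). At 76% of that stretch the path is not yet at its end: the energy there lies 32.3 kcal/mol above the minimum at the product end of the path. The step carries a reaction energy in electronic energy between the minima at the two ends of the path at B3LYP-D3(BJ)/def2-SVP in the gas phase that comes to 30.9 kcal/mol.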